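`C[C:2]1=[C:8](c2cccc(Cl)c2)[CH2:9][C:5](=O)[O:3][CH2:1]1>>C[C:2]([C:8](c1cccc(Cl)c1)=[CH2:9])=[CH2:1].O=[C:5]=[O:3]`

`CC(=O)O[C:8]1=[C:2](C)[CH2:1][O:3][C:5](=O)[CH2:9]1>>CC(=O)O[C:8]([C:2](C)=[CH2:1])=[CH2:9].O=[C:5]=[O:3]`

Each of the two reactions drawn here, read from left to right, is a retro-hetero-Diels-Alder loss of carbon dioxide from a 3,6-dihydro-2-pyranone to a diene.

Both the 3-chlorophenyl member and the acetoxy member start from a six-membered ring of five carbons and one oxygen. Its atoms run C1, C2, C8, C9, C5, O3 and back to C1. C5 is the carbonyl carbon of a cyclic ester, O3 is the ring oxygen, and C1 and C9 are methylene carbons. C2 and C8 share the ring double bond, and C2 carries a methyl group in both members. Two single bonds of the ring break: C9-C5 and C1-O3. C9-C8 rises to a double bond, as do C2-C1 and O3-C5, and C8-C2 drops to a single bond. The one changed group stands on C8. In the 3-chlorophenyl member, C8 carries a benzene ring, joined through a ring carbon, with chlorine meta to that link. In the acetoxy member, C8 carries an acetoxy group, joined through its single-bonded oxygen. C8 is an end of neither breaking bond; it stands next to C9, which is an end of C9-C5. Each member gives carbon dioxide, built from C5, O3 and the carbonyl oxygen. The other product is a diene with the chain C1, C2, C8, C9, methylene ends at C1 and C9, the methyl group on C2 and the changed group on C8.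

One set of geometries, from B3LYP-D3(BJ)/def2-SVP, serves both levels; either member's barrier starts from the reactant at its lowest located minimum; two barriers that lie 1.0 kcal/mol or less apart count as too close to call; the numbers compared are electronic energies in the gas phase. The barriers at B3LYP/def2-SVP are 39.9 kcal/mol for the 3-chlorophenyl member and 40.0 kcal/mol for the acetoxy member: 0.1 kcal/mol apart, and so too close to call. At B3LYP-D3(BJ)/def2-SVP the calculation gives 38.3 kcal/mol for the 3-chlorophenyl member and 39.4 kcal/mol for the acetoxy member: the 3-chlorophenyl member has the lower barrier, by 1.1 kcal/mol. Going from B3LYP/def2-SVP to B3LYP-D3(BJ)/def2-SVP, the barrier of the 3-chlorophenyl member moves by -1.6 kcal/mol, that of the acetoxy member by -0.6 kcal/mol; taken as the acetoxy member's barrier less the 3-chlorophenyl member's, the gap is +0.1 kcal/mol at B3LYP/def2-SVP and +1.1 kcal/mol at B3LYP-D3(BJ)/def2-SVP, a move of 1.0 kcal/mol. Taking the counted pairs of the class together, 387 pairs of 306 reactions, a barrier's move has a median size of 0.9 kcal/mol, a gap's move one of 0.4 kcal/mol, and eight of ten gaps move by no more than 1.0 kcal/mol; among the 253 pairs with a called gap at B3LYP/def2-SVP the order is the same at B3LYP-D3(BJ)/def2-SVP for 236, the other way round for none and too close to call for 17; the count takes in this pair too. As for a further pair of this class, the gap at B3LYP/def2-SVP stands for the gap at B3LYP-D3(BJ)/def2-SVP, give or take 1.0 kcal/mol in eight cases of ten; a barrier by itself moves by 0.9 kcal/mol in the median, at least twice as far as a gap (0.4 kcal/mol); the 1.0 kcal/mol comes from the spread of the gaps' moves and says nothing of the error of either level. Worked on this pair: a move of 1.0 kcal/mol, within the allowance of 1.0 kcal/mol; the order of the two is too close to call at B3LYP/def2-SVP and called at B3LYP-D3(BJ)/def2-SVP, with the 3-chlorophenyl member the lower.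

How often such an estimate holds was counted on some computed cases of the class; for further cases it may hold less often.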